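`CS[C:7](=[S:5])[O:2][c:3]1ccccc1-c1ccoc1>>CS[C:7]([S:5][c:3]1ccccc1-c1ccoc1)=[O:2]`

`COc1cccc[c:3]1[O:2][C:7](SC)=[S:5]>>COc1cccc[c:3]1[S:5][C:7](SC)=[O:2]`

One class holds both reactions shown: taken from left to right as drawn, either one is a 1,3 shift of an aryl group from oxygen to sulfur in O-aryl thiono compounds.

One group is the whole change between the two structures: the 3-furyl member has a 3-furyl group on the benzene ring where the methoxy member has a methoxy group. The left-hand side of each reaction is a thiocarbonyl compound: C7 has S5 as its double-bonded partner, O2 as its link to the benzene ring at C3, and a methylsulfanyl group as its third substituent. The right-hand side is an isomer of that compound, a carbonyl compound in which O2 and S5 have swapped roles.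

For both members the bond changes are these. C3-S5 is the new bond on the right-hand side. C3-O2 is lost. O2-C7 rises to a double bond, and C7-S5 drops to a single bond.

The changed group stands on none of the atoms whose bonds change. In each member, on each side, it stands on the ring carbon next to C3. On the left-hand side, C3 lies between that ring carbon and O2; on the right-hand side, C3 lies between that ring carbon and S5. The 3-furyl group is joined to the benzene ring through a carbon of the furan ring, the methoxy group through its oxygen atom.

The same structures, those optimised in the gas phase, are used in both media; a difference of 1.0 kcal/mol or less is too close to call; above that, the lower reaction energy is the more negative or less positive one; the reaction energies compared are electronic ones, from the single level B3LYP-D3(BJ)/def2-SVP; for both members the reaction energy is taken between the reactant and the product, each at its lowest located minimum, right-hand side less left-hand side. The 3-furyl member's reaction energy in the gas phase amounts to -11.4 kcal/mol, the methoxy member's to -14.3 kcal/mol; the methoxy member's reaction energy is the lower of the two, by 2.9 kcal/mol. The 3-furyl member has a reaction energy of -11.4 kcal/mol in a conductor-like polarizable continuum model of toluene, the methoxy member one of -14.2 kcal/mol; the difference comes to 2.8 kcal/mol, and the lower value belongs to the methoxy member. Run the methoxy member's reaction forwards and the 3-furyl member's backwards, on paper: the energy of that exchange is the methoxy member's reaction energy less the 3-furyl member's. The 3-furyl member's reaction energy shifts by 0.0 kcal/mol between the gas phase and the conductor-like model of toluene; the methoxy member's shifts by +0.1 kcal/mol: the difference goes from -2.9 kcal/mol to -2.8 kcal/mol, a change of 0.1 kcal/mol. For this class the count runs over 160 pairs, which draw on 145 reactions: a reaction energy shifts by 0.3 kcal/mol in the median, a difference by 0.1 kcal/mol (sizes only); eight in ten differences change by 0.3 kcal/mol at most; ranking is possible in the gas phase for 60 pairs: in the conductor-like model of toluene the ranking comes out the same in 53, opposite in none, too close to call in 7; this pair is one of the pairs counted for the class. If a pair is a new one of this class, carry the difference in the gas phase over unchanged; eight times out of ten the difference in the conductor-like model of toluene lies within 0.3 kcal/mol of that; of the 60 ranked pairs the ranking survives in 53; for a single reaction energy the median shift is 0.3 kcal/mol: at least twice a difference's 0.1 kcal/mol; the counts compare one setting with the other and give no verdict on the continuum model. This pair's own difference changes by 0.1 kcal/mol between the two settings, within the rule's 0.3 kcal/mol; in the gas phase as in the conductor-like model of toluene, the lower reaction energy belongs to the methoxy member.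

How often such an estimate holds was counted on some computed cases of the class; for further cases it may hold less often.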